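Next to the reacting atoms of `C/[C:2](=[CH:8]/[CH:3]=[N:1]/CC#N)[O:9][SiH:6](C)C` sit a cyanomethyl group on N1 and a methyl group on C2, and the step as drawn leads to `C[C:2](/[CH:8]=[CH:3]\[N:1](CC#N)[SiH:6](C)C)=[O:9]`. As drawn, from left to right, this step is a 1,5-shift of a silyl group from oxygen to nitrogen.

Si6 carries two methyl groups and one hydrogen. The molecule on the left is an open chain: O9 is singly bonded to C2 and to Si6, C2 is doubly bonded to C8, C8 is singly bonded to C3, and C3 is doubly bonded to N1. N1 has two neighbours on this side, C3 and the methylene carbon of the cyanomethyl group. C8 and C3 each bear one hydrogen. The molecule on the right is a ketone at C2, whose two carbon neighbours are the methyl carbon and C8. N1 has three neighbours on this side, C3, the methylene carbon and Si6, while O9 is bonded to C2 alone. The new bond is N1-Si6, and the bond that is gone is O9-Si6. C2-O9 rises to a double bond, and C3-C8 rises to a double bond. C8-C2 drops to a single bond, and N1-C3 drops to a single bond.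

By reaction energy is meant the difference between the reactant and the product, each at its lowest located minimum; both levels are run on one set of geometries, from B3LYP-D3(BJ)/def2-SVP; electronic energies in the gas phase are used throughout. This step's reaction energy reads -0.4 kcal/mol at B3LYP-D3(BJ)/def2-SVP and 1.3 kcal/mol at B3LYP-D3(BJ)/def2-TZVP; that is a shift of +1.7 kcal/mol; so the reaction energy changes sign with the level. Over 38 counted steps of this class, the shift has a median of +1.5 kcal/mol, eight of ten from +1.1 kcal/mol to +2.2 kcal/mol; this step is not among those counted; it lies inside that span. As to a further step of the class, the reaction energy at B3LYP-D3(BJ)/def2-TZVP is estimated as the one at B3LYP-D3(BJ)/def2-SVP plus 1.5 kcal/mol, allowing 0.7 kcal/mol, that span's farthest reach from its median; that margin is on the change of level alone. Applied to this step, the rule turns -0.4 kcal/mol into 1.1 kcal/mol (plus 1.5 kcal/mol); the value computed at B3LYP-D3(BJ)/def2-TZVP is 1.3 kcal/mol; the difference, 0.2 kcal/mol, is inside the margin; without the median shift the two values lie 1.7 kcal/mol apart.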